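Notes to self, forecast first. The forecaster could see the structures, the bonds that change, the level, the medium and what was being asked. It could see no number of the calculation: no energy, no length, no charge. The step as drawn: `Br[C:9]([CH:4]=[CH2:8])=[CH2:1].c1coc(C[CH:7]=[O:6])n1>>Br[C:9]1=[CH:4][CH2:8][C@H:7](Cc2ncco2)[O:6][CH2:1]1`.

The step drawn here, read from left to right, is a hetero-Diels-Alder reaction of a diene with a heterodienophile. Partner A is `[CH2:8]=[CH:4][C:9](=[CH2:1])Br`, which bears C1, C4, C8 and C9, and partner B is `[O:6]=[CH:7]Cc1ncco1`, which bears O6 and C7.

Reading the drawing: C8 is the methylene end of the vinyl arm, C1 is the methylene on C9, and the bromine sits on C9. C7 is the aldehyde carbon and O6 its oxygen, and the oxazole ring hangs from C7 through a methylene group. Two bonds form, C8-C7 and C1-O6, and the six-membered ring that closes holds C9, C4, C8, C7, O6 and C1. C4-C9 rises to a double bond, while C8-C4, C9-C1 and C7-O6 each drop to a single bond.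

The forecaster reasoned that an aldehyde with no catalyst and only a weakly inductive oxazolylmethyl group would be a poor orbital partner for the diene. It thought the bromine on C9 would be a mild electron-withdrawing substituent that gave no help. The forecaster expected the entropic cost of bringing two molecules together to come on top of the enthalpic barrier. It reasoned that C7 would be the electrophilic end and C8 the nucleophilic terminus, and that both forming bonds would stay long at the transition state. The forecaster pictured a transition state sitting midway along the path.

Now the calculation. The optimised transition state is endo, and its reacting atoms form a ring of six atoms. The product ring ends with C8-C7 at 1.53 Å at the product end of the path, and the optimised saddle structure has C8-C7 at 2.04 Å at the transition state. The forecast of 2.12 Å for C8-C7 turned out 0.08 Å too long, which counts as a hit. On the oxygen side the pair is C1-O6 at 1.41 Å at the product end of the path and C1-O6 at 2.04 Å at the transition state. The forecast of 2.22 Å for C1-O6 turned out 0.18 Å too long.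

The bond orders are of Wiberg's kind, in the IAO basis and the charges are IAO charges, at B3LYP-D3(BJ)/def2-SVP. How far have the bonds come? The forming pair stands at a bond order of 0.47 for C8-C7 at the transition state and a bond order of 0.35 for C1-O6. Among the bonds of the diene, the structure shows a bond order of 1.38 for C4-C9, a bond order of 1.42 for C8-C4 and a bond order of 1.47 for C9-C1. The carbonyl group has a bond order of 1.45 for C7-O6. C8-C7 has made 47% of its change in bond order, and C1-O6 has made 36% of its change in bond order. On average the two forming bonds stand at 41% of their change in bond order, with a synchronicity of 0.86 at the transition state. The blind forecast that the transition state would be central holds: the transition state is central. Along the path the bonds change in one stage.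

On charge, partner A has given up 0.20 e of charge at the transition state, and partner B has taken up 0.20 e of charge at the transition state.

Energies next, and first the convention for them: the setting, unless another is named: free energy (low modes after Grimme, 1 M), ωB97M-V/def2-TZVP//B3LYP-D3(BJ)/def2-SVP, the gas phase, with a barrier measured from the separated molecules. Over the whole step the calculation finds a reaction energy of -10.3 kcal/mol at ωB97M-V/def2-TZVP//B3LYP-D3(BJ)/def2-SVP in the gas phase, in free energy (low modes after Grimme, 1 M), between the separate, relaxed molecules of the two sides. For the cost of reaching the saddle shape, the electronic distortion energy of partner A at B3LYP-D3(BJ)/def2-SVP in the gas phase, 26.5 kcal/mol, is larger than that of partner B, 15.4 kcal/mol. Against this stands an electronic interaction energy of -23.8 kcal/mol between the two distorted partners at the transition state at B3LYP-D3(BJ)/def2-SVP in the gas phase. The 26.5 kcal/mol of electronic energy to distort partner A, the 15.4 kcal/mol of electronic energy to distort partner B and the electronic interaction energy of -23.8 kcal/mol between them add up to the barrier of 18.1 kcal/mol in electronic energy above the separated molecules at B3LYP-D3(BJ)/def2-SVP in the gas phase. The step faces a 39.7 kcal/mol barrier at ωB97M-V/def2-TZVP//B3LYP-D3(BJ)/def2-SVP in the gas phase, in free energy (low modes after Grimme, 1 M), above the separated molecules. The blind forecast of 36.0 kcal/mol for the barrier in free energy (low modes after Grimme, 1 M) above the separated molecules at ωB97M-V/def2-TZVP//B3LYP-D3(BJ)/def2-SVP in the gas phase turned out 3.7 kcal/mol too low.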